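A: Start at the reactant end, with every bond still as drawn. The reactant is `C/N=C(C)/[O+:6]=[C-:3]\[CH3:5]`. C3 carries a formal negative charge and is double-bonded to O6, which carries the formal positive charge. On its other side C3 holds C5, a carbon with three hydrogens, and H5 is one of them.

B: And the product?

A: `C/N=C(\C)[O:6][CH:3]=[CH2:5]`. The former H5 now stands on C3, C5 is a methylene end, and the formal charges are gone. The whole change is `C/N=C(C)/[O+:6]=[C-:3]\[CH3:5]>>C/N=C(\C)[O:6][CH:3]=[CH2:5]`.

B: Then list the bonds.

A: C3-H5 forms. C5-H5 breaks. In the drawing C3-O6 drops to a single bond, and C3-C5 rises to a double bond. H5 moves between two neighbouring carbons, so the reacting atoms C3, C5 and H5 make a ring of three.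

B: Three things are open for me. Where on the path does the transition state lie? Do the bonds change in one go or in separate episodes? How high is the climb?

A: Two conventions are needed for that. On the energies, what follows is electronic energy at B3LYP-D3(BJ)/def2-SVP in the gas phase wherever nothing else is named, with each barrier counted from the minimum at the reactant end of the path. On the bonds, the bond orders are of Wiberg's kind, in the IAO basis.

B: Take a point near the start of the stretch. Where does H5 stand between the two carbons there?

A: The calculation gives this position for H5: 4% into the stretch of the path in which the bonds change, the electronic energy at B3LYP-D3(BJ)/def2-SVP in the gas phase stands at 5.5 kcal/mol above the minimum at the reactant end of the path; C3-H5 is 1.82 Å long (bond order 0.08), C5-H5 is 1.13 Å long (0.85).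

B: Next I want the top of the profile, with the same two distances. Where is it?

A: By the calculation, the transition state lies at 54% of the stretch of the path in which the bonds change.

B: And H5 at that place?

A: Between its two carbons, as the calculation has it: 54% into the stretch of the path in which the bonds change, the electronic energy at B3LYP-D3(BJ)/def2-SVP in the gas phase stands at 20.2 kcal/mol above the minimum at the reactant end of the path; C3-H5 is 1.32 Å long (bond order 0.46), C5-H5 is 1.33 Å long (0.45).

B: How does that place the saddle point in terms of the bond changes?

A: In the calculation, judged by how far the bond changes have come, the transition state is central.

B: My second question was on the episodes. Does anything split the path?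

A: According to the calculation, along the path the bonds change in one stage.

B: Where does each of the two bonds to H5 reach its midpoint?

A: The calculation finds that C5-H5 is half changed at 53% of the stretch of the path in which the bonds change, and that C3-H5 is half changed at 55% of that stretch.

B: That leaves the height of the climb.

A: For the path itself the calculation gives a barrier of 20.2 kcal/mol in electronic energy above the minimum at the reactant end of the path at B3LYP-D3(BJ)/def2-SVP in the gas phase.

B: Is there a second opinion on the same geometries?

A: Yes, the calculation gives a barrier of 20.8 kcal/mol in electronic energy above the minimum at the reactant end of the path at ωB97M-V/def2-TZVP//B3LYP-D3(BJ)/def2-SVP in the gas phase.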